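In the diene `F/[CH:2]=[CH:5]/[CH:1]=[CH2:7]` a fluorine sits on C2, at one end of the four-carbon chain, and C7 at the other end is a bare methylene. The aldehyde `N#Cc1cccc([CH:3]=[O:4])c1` carries a 3-cyanophenyl group on its carbonyl carbon C3, and the aldehyde `CC(=O)OC[CH:3]=[O:4]` carries an acetoxymethyl group on the same atom. In the first case C3 is bonded directly to a ring carbon, with the cyano group meta to it; in the second a methylene stands between C3 and the ester oxygen. Drawn in full for the 3-cyanophenyl member, the reaction is `F/[CH:2]=[CH:5]/[CH:1]=[CH2:7].N#Cc1cccc([CH:3]=[O:4])c1>>N#Cc1cccc([C@H:3]2[CH2:7][CH:1]=[CH:5][C@H:2](F)[O:4]2)c1`. Two bonds form, C7-C3 and C2-O4, and a six-membered ring closes. C1-C5 rises to a double bond. C7-C1 drops to a single bond, C5-C2 drops to a single bond, and C3-O4 drops to a single bond. The varied group sits on C3, an atom that gains a bond.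

The forecaster reasoned that the ring of the 3-cyanophenyl group would conjugate with the carbonyl. The cyano group should drain electron density from that ring, and the carbonyl should become a better acceptor. The forecaster expected charge developing at C3 and O4 to spread into the ring. The acetoxymethyl group should withdraw inductively through its ester oxygen, but it should offer no such conjugation. The forecaster concluded that the 3-cyanophenyl member would have the lower barrier, and that a gap of a definite size would separate the two members.

Unless something else is named, barriers are counted from the separated molecules and given in electronic energy, in the gas phase, at ωB97M-V/def2-TZVP//B3LYP-D3(BJ)/def2-SVP. The blind forecast that the 3-cyanophenyl member would have the lower barrier does not hold: the barrier in electronic energy above the separated molecules at ωB97M-V/def2-TZVP//B3LYP-D3(BJ)/def2-SVP in the gas phase for the 3-cyanophenyl member, 22.6 kcal/mol, is higher than that for the acetoxymethyl member, 21.0 kcal/mol. On the size of the gap, the blind forecast of 1.5 kcal/mol for the gap by which the 3-cyanophenyl member would lie below the other, both barriers taken in electronic energy above the separated molecules at ωB97M-V/def2-TZVP//B3LYP-D3(BJ)/def2-SVP in the gas phase, came out 3.1 kcal/mol too large. In the direct comparison, the barrier in electronic energy above the separated molecules at ωB97M-V/def2-TZVP//B3LYP-D3(BJ)/def2-SVP in the gas phase of the acetoxymethyl member lies 1.6 kcal/mol below that of the 3-cyanophenyl member.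

The transition states come next. The bond orders are of Wiberg's kind, in the IAO basis and the charges are IAO charges, at B3LYP-D3(BJ)/def2-SVP. Each member passes through an exo transition state in which the reacting atoms form a ring of six atoms. The varied group stands on C3. The bond to ask about next is C7-C3, with C2-O4 as its partner. At the transition state of the acetoxymethyl member, C7-C3 is further along than C2-O4. For the evenness of the change in these two bonds, the synchronicity at the transition state of the 3-cyanophenyl member, 0.89, is larger than that at the transition state of the acetoxymethyl member, 0.76. Measured over the forming bonds and the reacting atoms, the two members are about the same in the mean share of their change in bond order that the two forming bonds have made, the charge on C7, the charge on C2, the charge on C3 and the charge on O4, all at the transition state. As for the position on the path, the transition state is early in both members. At the end of the step, the reaction energy in electronic energy between the separate, relaxed molecules of the two sides at ωB97M-V/def2-TZVP//B3LYP-D3(BJ)/def2-SVP in the gas phase for the 3-cyanophenyl member, -34.2 kcal/mol, is higher than that for the acetoxymethyl member, -37.4 kcal/mol. Turning to the energies of the geometry optimisation, the barrier in electronic energy above the separated molecules at B3LYP-D3(BJ)/def2-SVP in the gas phase for the 3-cyanophenyl member, 17.7 kcal/mol, is higher than that for the acetoxymethyl member, 14.2 kcal/mol.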